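What does exchanging the isopropyl group of `CC(C)[C:7]1=[C:2](C(F)(F)F)[CH2:4][N:6]=[N:3][CH2:8]1` for the methoxycarbonyl group of `COC(=O)C1=C(C(F)(F)F)CN=NC1` do to the loss of nitrogen from the ring?

C4-N6 and C8-N3 break, C2-C7 drops to a single bond, C4-C2 and C7-C8 rise to double bonds, and N3-N6 rises to a triple bond. The ring holds six atoms, four carbons and two nitrogens. It opens to a diene with methylene ends at C4 and C8, and the nitrogen molecule leaves. The trifluoromethyl group stands on C2 in both members.

The varied group stands on C7. Both ring bonds of C7, namely C2-C7 and C7-C8, change order, and neither breaks. Its neighbour C8 carries one of the breaking bonds. C4 carries the other and is attached to C2, the second neighbour of C7.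

This leaves several open questions. What does the exchange do to the barrier? What happens at C8-N3, the breaking bond beside the varied group, and what happens at C4-N6, on the other side of the ring? How evenly do the bonds change, and where does the step end?

For the energies, unless something else is named, an energy here is an electronic energy at ωB97M-V/def2-TZVP on geometries from B3LYP-D3(BJ)/def2-SVP in the gas phase, and a barrier is counted from the reactant at its lowest located minimum. On the barrier itself, the calculation finds that going from the isopropyl member to the methoxycarbonyl member lowers the barrier in electronic energy above the reactant at its lowest located minimum at ωB97M-V/def2-TZVP//B3LYP-D3(BJ)/def2-SVP in the gas phase by 2.4 kcal/mol, from 13.6 kcal/mol to 11.2 kcal/mol.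

Now to the two transition states. For what follows, bond orders are Wiberg bond orders in the IAO basis and charges are IAO charges, at B3LYP-D3(BJ)/def2-SVP. How far have the breaking bonds come? In the calculation, at the transition state of the isopropyl member, C8-N3 and C4-N6 are about equally far along.

What charge sits at each end of C8-N3? At the carbon end, the charge on C8 at the transition state of the isopropyl member, -0.22 e, is more negative than that at the transition state of the methoxycarbonyl member, -0.19 e. At the nitrogen end, the charge on N3 at the transition state of the isopropyl member, -0.06 e, is more negative than that at the transition state of the methoxycarbonyl member, -0.03 e.

What about C4-N6 and the mean progress of the two breaking bonds? Here the two members are about the same in the mean share of their change in bond order that the two breaking bonds have made, the charge on C4 and the charge on N6, all at the transition state.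

How evenly do the bonds change? The computed structures give this contrast: the synchronicity at the transition state of the isopropyl member, 0.96, is larger than that at the transition state of the methoxycarbonyl member, 0.88.

Where does the step end, with the diene and the nitrogen molecule apart? For the two sides of the step, the reaction energy in electronic energy between the separate, relaxed molecules of the two sides at ωB97M-V/def2-TZVP//B3LYP-D3(BJ)/def2-SVP in the gas phase for the isopropyl member, -34.4 kcal/mol, is higher than that for the methoxycarbonyl member, -36.7 kcal/mol.

Returning once more to the barrier, the barrier in electronic energy above the reactant at its lowest located minimum at B3LYP-D3(BJ)/def2-SVP in the gas phase for the isopropyl member, 10.7 kcal/mol, is higher than that for the methoxycarbonyl member, 9.0 kcal/mol.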